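In the azide `COC(=O)[N:7]=[N+:8]=[N-:1]`, methyl azidoformate, three nitrogen atoms form the chain N7, N8, N1: N7 carries a methoxycarbonyl group, N8 a formal positive charge and N1 a formal negative charge. In the alkyne `c1cc(C[C:2]#[CH:3])co1`, the inner alkyne carbon C2 carries a methylene group that links it to a furan ring, and the end carbon C3 carries a hydrogen atom. The product `COC(=O)[n:7]1[n:8][n:1][cH:3][c:2]1Cc1ccoc1` is a single molecule, a triazole whose ring of five atoms has the sequence N7, N8, N1, C3, C2, with no formal charge on any atom.

As drawn, from left to right, this step is a 1,3-dipolar cycloaddition of an azide to an alkyne.

Every atom of the two reactants is present in the product. Two bonds are new on the product side: N7-C2 forms between the nitrogen that bears the ester group and the inner alkyne carbon, and N1-C3 forms between the other end nitrogen of the azide and the end carbon of the alkyne. N7-N8, a double bond in the azide as drawn, drops to a single bond in the ring. C2-C3, a triple bond in the alkyne, drops to a double bond of the ring. As drawn, the methoxycarbonyl group and the methylene group stand on neighbouring ring atoms, N7 and C2.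

Energies, geometries and harmonic frequencies alike come from B3LYP-D3(BJ)/def2-SVP, gas phase; in this class two molecules become one; both reaction energies are differences between the separate, relaxed molecules of the two sides, product side less reactant side. This step has an electronic reaction energy of -70.0 kcal/mol; with zero-point energy it stands at -65.1 kcal/mol: a correction of +4.9 kcal/mol. Zero-point energy is what vibrations hold even at absolute zero; two molecules end as one, so free motion has turned into further vibrations, and the product side holds more zero-point energy. Class aside, over 22,029 computed steps in which two molecules become one, none larger than 28 non-hydrogen atoms, the median correction is +4.5 kcal/mol, four in five from +3.4 kcal/mol to +5.6 kcal/mol; a step of an unknown class can go by this: add 4.5 kcal/mol to its electronic reaction energy, give or take 1.1 kcal/mol. That count is mostly of cycloadditions, though, and a whole class of any kind can lie outside its margin. Among 427 counted steps of this class the median correction is +4.9 kcal/mol; +4.3 kcal/mol to +5.3 kcal/mol holds four in five; this step's own correction lies inside that range. The finer rule puts the reaction energy with zero-point energy of a further step of the class at its electronic reaction energy plus 4.9 kcal/mol, margin 0.6 kcal/mol, that range's farthest reach from its median; neither margin says how accurate a reaction energy is at this level: each measures the spread of the correction. Here the rule by the count of molecules yields -65.5 kcal/mol and the calculation -65.1 kcal/mol: a gap of 0.4 kcal/mol, inside that rule's margin of 1.1 kcal/mol. The class's rule on this step: -70.0 kcal/mol plus 4.9 kcal/mol gives -65.1 kcal/mol, which is the computed value to the tenth; the nearer estimate is the class's.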